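Student: In `CC[N:2]([SiH3:7])[C:4](C)=[O:8]>>CC/[N:2]=[C:4](\C)[O:8][SiH3:7]`, which bonds have to be made and broken, and what does each side look like?

Tutor: The bond to be made is Si7-O8, and the bond to be broken is Si7-N2. As drawn, from left to right, this step is a 1,3-shift of a silyl group from nitrogen to oxygen. On the left stands an acetamide: N2 carries an ethyl group, the silyl group and the carbonyl carbon C4, and C4 carries a methyl group and a double bond to O8. Si7 bears three hydrogens. On the right stands a silyl imidate, an isomer of that amide. N2 now has only the ethyl group and C4 as neighbours. N2-C4 rises to a double bond. C4-O8 drops to a single bond, and O8 now has two neighbours, C4 and Si7. As drawn, the ethyl group on N2 and the methyl group on C4 stand on the same side of the carbon-nitrogen double bond. Electronic energies in the gas phase are used throughout; by reaction energy is meant the difference between the reactant and the product, each at its lowest located minimum; the geometries come from B3LYP-D3(BJ)/def2-SVP and stay the same at both levels. This step's reaction energy is 5.8 kcal/mol at B3LYP-D3(BJ)/def2-SVP and 3.9 kcal/mol at ωB97M-V/def2-TZVP: the reaction energy shifts by -1.9 kcal/mol. For this class (198 counted steps), shifts run from -2.9 kcal/mol to -1.3 kcal/mol in eight cases of ten, with a median of -1.7 kcal/mol; this step is among those counted and lies inside that span. For a further step in this class, the reaction energy at ωB97M-V/def2-TZVP is estimated as the one at B3LYP-D3(BJ)/def2-SVP less 1.7 kcal/mol; the margin is 1.2 kcal/mol, as far as that span reaches from the median; such a margin covers the move from one level to the other and says nothing of the error left at the second. On this step: 5.8 kcal/mol less 1.7 kcal/mol gives 4.1 kcal/mol; the calculation at ωB97M-V/def2-TZVP has 3.9 kcal/mol, 0.2 kcal/mol away, inside the margin.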